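Start with the drawing, as for any reaction you plan to run. The trifluoromethyl member is `Fc1cc(F)cc([C:9]#[N+:2][CH2-:5])c1.FC(F)(F)[C:1]#[N:7]>>Fc1cc(F)cc([C:9]2=[N:2][CH2:5][N:7]=[C:1]2C(F)(F)F)c1`, and the 3,5-difluorophenyl member is `Fc1cc(F)cc([C:9]#[N+:2][CH2-:5])c1.Fc1cc(F)cc([C:1]#[N:7])c1>>Fc1cc(F)cc([C:9]2=[N:2][CH2:5][N:7]=[C:1]2c2cc(F)cc(F)c2)c1`. The partner `[CH2-:5][N+:2]#[C:9]c1cc(F)cc(F)c1` is the same in both: a difluorophenyl ring on C9, then N2, then a methylene end at C5. The other partner carries a cyano group, C1 triple-bonded to N7, and that is where the one change lies: `[N:7]#[C:1]C(F)(F)F` has a trifluoromethyl group on C1, and `[N:7]#[C:1]c1cc(F)cc(F)c1` has a 3,5-difluorophenyl group on C1. Two bonds form, C9-C1 and C5-N7, so the varied group sits directly on an atom that gains a bond, and N7, the other atom of the cyano group, is its neighbour.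

That raises a few plain questions. What does swapping the group do to the barrier? How far has each new bond come at the transition state? What charge sits on C1 and N7 there? Where does the step end?

The setting, unless another is named: electronic energy, ωB97M-V/def2-TZVP//B3LYP-D3(BJ)/def2-SVP, the gas phase, with a barrier measured from the separated molecules. With the group swapped on C1, from the trifluoromethyl member to the 3,5-difluorophenyl member the barrier in electronic energy above the separated molecules at ωB97M-V/def2-TZVP//B3LYP-D3(BJ)/def2-SVP in the gas phase goes up by 7.2 kcal/mol, from -1.4 kcal/mol to 5.8 kcal/mol.

Now the two transition states. By bond order is meant the Wiberg bond order in the IAO basis, by charge the IAO charge, at B3LYP-D3(BJ)/def2-SVP. The group stands on C1. The bond to ask about now is C9-C1, the one made at that carbon. How far has it come in each member? The two members are about the same in the share of its change in bond order that C9-C1 has made, the charge on C9 and the charge on C5, all at the transition state.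

That leaves C5-N7, the new bond at N7. The share of its change in bond order that C5-N7 has made at the transition state of the 3,5-difluorophenyl member, 22%, is larger than that at the transition state of the trifluoromethyl member, 14%. Looking inside a single member, at the transition state of the 3,5-difluorophenyl member, C9-C1 and C5-N7 are about equally far along. The transition state is early in both members.

Next, the charges on the two atoms of the cyano group. At the carbon, the charge on C1 at the transition state of the trifluoromethyl member, 0.03 e, is more negative than that at the transition state of the 3,5-difluorophenyl member, 0.09 e. At the nitrogen, the charge on N7 at the transition state of the 3,5-difluorophenyl member, -0.29 e, is more negative than that at the transition state of the trifluoromethyl member, -0.26 e.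

Both members end in the ring drawn above, and the reaction energy in electronic energy between the separate, relaxed molecules of the two sides at ωB97M-V/def2-TZVP//B3LYP-D3(BJ)/def2-SVP in the gas phase for the trifluoromethyl member, -73.2 kcal/mol, is lower than that for the 3,5-difluorophenyl member, -65.8 kcal/mol.

The barrier can be read once more with the method used for the geometries: the barrier in electronic energy above the separated molecules at B3LYP-D3(BJ)/def2-SVP in the gas phase for the 3,5-difluorophenyl member, 2.9 kcal/mol, is higher than that for the trifluoromethyl member, -5.2 kcal/mol.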